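To the forecaster, the alcohol `C[C@H]1O[C@H:8]1[CH2:6][OH:4]` looked like a molecule that would give up hydrogen only with great reluctance. The drawn change is this: the hydroxyl hydrogen H4 and the ring hydrogen H8 on C8 leave as `[H][H]`, and H6 moves from C6 to C8, giving the aldehyde `C[C@H]1O[C@@H]1C=O`. The reacting atoms form a ring of six atoms at the transition state.

How high should the barrier be? The forecaster reasoned that H8 on the epoxide carbon would be neither acidic nor hydridic in any useful way. It reasoned, mistakenly, that the ring oxygen would lend nothing to whatever charge might develop at C8; that oxygen is bonded to C8 and can somewhat stabilise a negative charge there by induction, or a positive one with a lone pair. The forecaster thought that plain loss of hydrogen from an alcohol would already be costly, and that a hydrogen shift woven into it should add to the cost. A barrier beyond the reach of ordinary thermal chemistry was expected.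

How stretched should the breaking bonds be? The forecaster expected both bonds to the departing hydrogens to be clearly elongated at the saddle point. It reasoned that the oxygen-hydrogen bond, stiff and polar, should be the less extended of the two. The bond from C8 to H8 was expected to stretch further, since the forecaster pictured C8 rehybridising as H6 arrives.

Where on the path should the transition state lie? The forecaster judged the products to be high in energy and expected product-like bond breaking, so it expected a late transition state.

Now the geometry. C8-H8 breaks in this step, and the optimised structures have C8-H8 measuring 1.10 Å at the reactant end of the path and C8-H8 measuring 2.12 Å at the transition state. On this distance, the forecast of 1.60 Å for C8-H8 was 0.52 Å too short.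

The other bond to a departing hydrogen is O4-H4. The calculation finds O4-H4 measuring 0.97 Å at the reactant end of the path and O4-H4 measuring 1.67 Å at the transition state. The forecast of 1.35 Å for O4-H4 was 0.32 Å too short.

What of the two hydrogens themselves, and of the migrating one? The saddle point shows H8-H4 measuring 0.83 Å, against H8-H4 measuring 0.76 Å at the product end of the path. For the hydrogen that moves across, C6-H6 at the transition state, 1.15 Å, is shorter than C8-H8, 2.12 Å, and the new contact appears as C8-H6 measuring 1.89 Å at the transition state.

Which motion carries the system over the top? The saddle point has a single imaginary frequency of 593i cm-1. Within that mode, of the stretching of the several forming and breaking bonds in the imaginary mode, C8-H8 makes up 46%, and of the stretching of the several forming and breaking bonds in the imaginary mode, O4-H4 makes up 40%.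

How high is the climb? A word on conventions comes before the energy: barriers are counted from the minimum at the reactant end of the path; unless something else is named they are given in electronic energy, in the gas phase, at ωB97M-V/def2-TZVP//B3LYP-D3(BJ)/def2-SVP. Computed in that way, the step has a 97.4 kcal/mol barrier in electronic energy above the minimum at the reactant end of the path at ωB97M-V/def2-TZVP//B3LYP-D3(BJ)/def2-SVP in the gas phase. As to that height, the blind forecast of 98.0 kcal/mol for the barrier in electronic energy above the minimum at the reactant end of the path at ωB97M-V/def2-TZVP//B3LYP-D3(BJ)/def2-SVP in the gas phase was 0.6 kcal/mol too high, which counts as a hit.

How far have the bonds come at the top? Here by bond order is meant the Wiberg bond order in the IAO basis, by charge the IAO charge, at B3LYP-D3(BJ)/def2-SVP. Among the bonds to the leaving hydrogens, C8-H8 has made 87% of its change in bond order at the transition state, O4-H4 has made 83% of its change in bond order, and H8-H4 has made 80% of its change in bond order. For the shift of H6, C6-H6 has made 18% of its change in bond order and C8-H6 has made 13% of its change in bond order. Across all five, the several forming and breaking bonds have made 56% of their change in bond order on average. On the place of the saddle point along the path, the blind forecast that the transition state would be late does not hold: the transition state is central.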